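Student: Can you take me through this step, atom by atom?

Tutor: Gladly; begin with the groups that sit on and next to the reacting atoms in `CC[C:5](CC#N)([CH2:8]C)[S@:9](C)=[O:4]>>CC/[C:5](CC#N)=[CH:8]/C.C[S:9][OH:4]`. The step drawn here, read from left to right, is a sulfoxide syn elimination. The left side holds one molecule, `CC[C:5]([CH2:8]C)(CC#N)[S@:9](C)=[O:4]`. Carbon C5 carries four groups: an ethyl group, a cyanomethyl group, the sulfur S9 and C8. C8 is the inner carbon of a second ethyl group, and it bears the hydrogen H8 and that group's methyl end. S9 bears a methyl group and the oxygen O4, which is drawn doubly bonded to it, and S9 is drawn as a stereocentre. The right side holds two molecules. One is the alkene `C/[CH:8]=[C:5](/CC)CC#N`, with an ethyl and a cyanomethyl group on C5, and a methyl group and a hydrogen on C8. The other is `C[S:9][OH:4]`, a small molecule in which S9 bears a methyl group and O4, and O4 bears the former H8. Two drawn bonds are gone: H8-C8 breaks and C5-S9 breaks. One bond is new: H8-O4 forms, as H8 passes from C8 to O4. C8-C5 rises to a double bond, and S9-O4 drops to a single bond.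

Each reaction energy is taken between the separate, relaxed molecules of the two sides; the comparison is of electronic energies in the gas phase; the two levels differ in how the energy is computed, not in the structures: the geometries are those of B3LYP-D3(BJ)/def2-SVP. This step's reaction energy reads 13.6 kcal/mol at M06-2X/def2-TZVP and 15.1 kcal/mol at ωB97M-V/def2-TZVP: the reaction energy shifts by +1.5 kcal/mol. In this class, with 121 steps counted, the median shift is +1.9 kcal/mol and eight of ten fall between +1.5 kcal/mol and +2.4 kcal/mol; this step is among those counted and lies at the lower end of that span. Given a further step of the class, add 1.9 kcal/mol to its reaction energy at M06-2X/def2-TZVP to estimate the one at ωB97M-V/def2-TZVP; 0.5 kcal/mol is the margin (how far that span reaches from its median); the margin tells how well the one level can stand in for the other in this class, not how accurate either is. On this step: 13.6 kcal/mol plus 1.9 kcal/mol gives 15.5 kcal/mol; the calculation at ωB97M-V/def2-TZVP has 15.1 kcal/mol, a gap of 0.4 kcal/mol, inside the margin; without the median shift the two values lie 1.5 kcal/mol apart.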